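`C[N+:5](C)(C)[N-:8][C:6](=[O:9])[c:4]1ccncc1`

Three methyl groups sit on N5, a carbonyl group sits on N8, and a pyridine ring sits on the carbonyl carbon C6 in the reaction as drawn: `C[N+:5](C)(C)[N-:8][C:6](=[O:9])[c:4]1ccncc1>>C[N:5](C)C.c1c[c:4]([N:8]=[C:6]=[O:9])ccn1`. As drawn, from left to right, this step is a Curtius-type rearrangement of an N-acyl aminimide, the carbon group passing from the acyl carbon to nitrogen as the tertiary amine leaves. The reactant is one molecule with formal charges on two adjacent atoms: N5 is positive and N8, which carries no hydrogen, is negative. N8 has two bonds as drawn, one to N5 and one to C6. C6 carries O9 as its carbonyl oxygen and is bonded to C4, the ring carbon para to the ring nitrogen. Both ring neighbours of C4 carry hydrogen. The product side holds two separate molecules, neither with a formal charge. One is trimethylamine, `C[N:5](C)C`, in which N5 bears its three methyl groups and no fourth substituent. The other is the pyridyl isocyanate `[O:9]=[C:6]=[N:8][c:4]1ccncc1`. In the isocyanate, N8 is bonded to two carbons, C4 and C6, and C6 stands between N8 and O9. C4-N8 is the new bond. C4-C6 breaks, and N8-N5 breaks. C6-N8 rises to a double bond. The geometries come from B3LYP-D3(BJ)/def2-SVP and stay the same at both levels; reaction energies are differences between the separate, relaxed molecules of the two sides; all energies are electronic energies in the gas phase. At B3LYP/def2-SVP this step's reaction energy is -25.7 kcal/mol; at B3LYP-D3(BJ)/def2-SVP it is -18.1 kcal/mol: a shift of +7.6 kcal/mol. Over 33 counted steps of this class, shifts run from +7.3 kcal/mol to +8.0 kcal/mol in eight cases of ten, with a median of +7.6 kcal/mol; this step is among those counted and lies inside that span. On a further step of the class, add 7.6 kcal/mol to the value at B3LYP/def2-SVP, and the result estimates that step's reaction energy at B3LYP-D3(BJ)/def2-SVP, allowing 0.4 kcal/mol (how far that span reaches from its median); that margin is on the change of level alone. On this step -25.7 kcal/mol plus 7.6 kcal/mol gives -18.1 kcal/mol, which is the value computed at B3LYP-D3(BJ)/def2-SVP to the tenth; without the median shift the two values lie 7.6 kcal/mol apart.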